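The forecaster thought at once of the new carbon-carbon bond on seeing this drawing: `CC(C)(OC(=O)N[C@@H](CCCCCC)/[CH:10]=[N:11]/c1ccc(F)cc1)C.[OH:2][C:1](=O)[C@@H]1CCC[N:6]1/[CH:8]=[CH:4]/C>>[C@@H:10]([C@@H:4](C)/[CH:8]=[N+:6]1\[C@H]([C:1](=O)[O-:2])CCC1)([NH:11]c1ccc(F)cc1)[C@@H](NC(=O)OC(C)(C)C)CCCCCC`. What happens here is an addition of a proline enamine to an imine. The drawing shows that C10-C4 forms, H2-O2 breaks and N11-H2 forms. C8-C4 and C10-N11 drop to single bonds, and N6-C8 turns into a double bond. The enamine is built on a five-membered ring that carries the acid group. The imine carbon C10 is bonded to a carbon bearing the carbamate-protected amine and the hexyl chain, and N11 bears the fluoroaryl group. In the product N6 carries a positive charge and O2 a negative one.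

The forecaster expected one concerted but asynchronous step. It pictured a compact cyclic arrangement in which the acid holds and activates the imine. Push from N6 through C8 into C4 should build iminium character. The forecaster assumed that the acid would sit close to N11 in the reactant, so little reorganisation of the proton would be needed. The barrier should have to pay for bringing C4 and C10 together. It should also have to pay for partial loss of enamine conjugation and for charge separation in the gas phase. The forecaster reasoned that internal electrostatic attraction in the cyclic arrangement would offset much of that cost.

For the proton, the forecaster reasoned that negative charge would build on N11 as C10-C4 formed. It argued that an amine-like nitrogen would be far more basic than a carboxylate oxygen. The proton should therefore sit near the midpoint of its transfer and slightly closer to N11. The forecaster judged that the proton transfer would help to drive the addition.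

The origin of structures and energies is the neural network potential OrbMol v2. Numbers mean gas-phase electronic energy, counted from the complex of both partners. GFN2-xTB gave the Wiberg bond orders.

This step has a barrier of 16.2 kcal/mol. The blind guess of 11.0 kcal/mol for the barrier proved 5.2 kcal/mol too low. Next comes a -3.3 kcal/mol reaction energy from the first minimum to the last. The start is one located arrangement of the partners, in one conformer, which need not be the lowest.

Now the geometry, beginning with the carbon-carbon contact. The saddle point has C10-C4 measuring 2.27 Å at the saddle point, and the product has C10-C4 of length 1.55 Å at the product end of the path. The optimised saddle point also carries C10-C4 with a bond order of 0.26 in the transition state. Around the enamine carbons stand C8-C4 with a bond order of 1.51 and N6-C8 with a bond order of 1.32. The imine and the acid group contribute C10-N11 with a bond order of 1.48 and O2-C1 with a bond order of 1.36.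

What of the proton? On the oxygen side, the saddle point shows H2-O2 with a bond order of 0.25. The reactant has H2-O2 at 0.98 Å in the path's first minimum, and the saddle point has H2-O2 at 1.37 Å at the transition state. The guess of 1.28 Å for H2-O2 came out 0.09 Å too short. The nitrogen side of the same saddle point carries N11-H2 with a bond order of 0.62. In the product there is an N11-H2 distance of 1.02 Å at the path's end, and the saddle point has N11-H2 measuring 1.14 Å in the transition structure. The forecast of 1.20 Å for N11-H2 came out 0.06 Å too long. The potential was built to copy ωB97M-V in def2-TZVPD. One shift fitted to DFT on similar steps lowered the energy of the saddle point by three tenths of a kcal/mol. The electronic energies hold no zero-point energy, and a hydrogen moves in this step.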